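Two bonds carry this rearrangement of `CC(=O)[c:8]1[cH:1]cc[c:6]([O:5][CH2:2][CH:9]=[CH2:7])[cH:4]1`: C4-C7 forms and O5-C2 breaks. The allyl group, bound to the ring oxygen O5 through its methylene carbon C2, ends up bound to the ring carbon C4 through what was its terminal carbon C7. Around these two events the drawn structures shift their multiple bonds. C6-O5 rises to a double bond and C2-C9 rises to a double bond, while C9-C7 drops to a single bond. The product `CC(=O)[C:8]1=[CH:1]C=C[C:6](=[O:5])[C@@H:4]1[CH2:7][CH:9]=[CH2:2]` is a cyclohexadienone in which C4 has four single bonds and is a stereocentre. C4 lies between C6, which bears the oxygen, and C8, which bears the acetyl group.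

At the saddle point the atoms C4, C6, O5, C2, C9 and C7 form a ring of six, and its shape is a boat. Of the labelled atoms, C8 and C1 stand outside this ring, and a changing bond lies there as well.

One saddle point, then, and one reactant minimum. How high is the barrier between them? And does the answer stay put when the same geometries are evaluated with other functionals and another basis set, or inside a continuum solvent?

A convention is needed before any value is quoted: energies are given in electronic energy at ωB97M-V/def2-TZVP//B3LYP-D3(BJ)/def2-SVP in the gas phase, unless something else is named, and a barrier is counted from the reactant at its lowest located minimum. Under that convention the rearrangement shows a barrier of 43.7 kcal/mol in electronic energy above the reactant at its lowest located minimum at ωB97M-V/def2-TZVP//B3LYP-D3(BJ)/def2-SVP in the gas phase.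

This is one of five values for the same stationary points. Across the levels, the barrier in electronic energy above the reactant at its lowest located minimum in the gas phase, always with the saddle point and the minima on both sides as optimised at B3LYP-D3(BJ)/def2-SVP, comes to 36.8 kcal/mol at B3LYP-D3(BJ)/def2-SVP, 34.6 kcal/mol at B3LYP-D3(BJ)/def2-TZVP, 38.8 kcal/mol at PBE0-D3(BJ)/def2-TZVP, 43.3 kcal/mol at ωB97X-D/def2-TZVP and 43.7 kcal/mol at ωB97M-V/def2-TZVP. The individual shifts are best read against the level at which the geometries were optimised. With the basis set alone exchanged, set against B3LYP-D3(BJ)/def2-SVP, B3LYP-D3(BJ)/def2-TZVP//B3LYP-D3(BJ)/def2-SVP lowers the barrier, counted from the reactant at its lowest located minimum, by 2.2 kcal/mol, both in electronic energy in the gas phase. For the second hybrid functional, set against B3LYP-D3(BJ)/def2-SVP, PBE0-D3(BJ)/def2-TZVP//B3LYP-D3(BJ)/def2-SVP raises the barrier, counted from the reactant at its lowest located minimum, by 2.0 kcal/mol, both in electronic energy in the gas phase. For the range-separated functional, set against B3LYP-D3(BJ)/def2-SVP, ωB97X-D/def2-TZVP//B3LYP-D3(BJ)/def2-SVP raises the barrier, counted from the reactant at its lowest located minimum, by 6.5 kcal/mol, both in electronic energy in the gas phase.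

The medium remains, treated with two continuum models for each of two solvents. In the first acetonitrile treatment, going from the gas phase to a conductor-like polarizable continuum model of acetonitrile at B3LYP-D3(BJ)/def2-SVP, in electronic energy, lowers the barrier, counted from the reactant at its lowest located minimum, by 1.5 kcal/mol. In the second, going from the gas phase to the SMD (solvation model based on density) continuum model of acetonitrile at B3LYP-D3(BJ)/def2-SVP, in electronic energy, moves the barrier, counted from the reactant at its lowest located minimum, by 0.9 kcal/mol, which counts as about the same. For toluene, going from the gas phase to a conductor-like polarizable continuum model of toluene at B3LYP-D3(BJ)/def2-SVP, in electronic energy, moves the barrier, counted from the reactant at its lowest located minimum, by 0.8 kcal/mol, which counts as about the same. Finally, going from the gas phase to the SMD (solvation model based on density) continuum model of toluene at B3LYP-D3(BJ)/def2-SVP, in electronic energy, moves the barrier, counted from the reactant at its lowest located minimum, by 0.4 kcal/mol, which counts as about the same.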